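We start at the board with the reaction as drawn: `C/[C:1](C[CH2:9][C:7]#N)=[C:2](\O)[NH2:6]>>[H]/[N:6]=[C:2](\O)[C:1](C)(C[CH3:9])[C:7]#N`. Has the new bond between the alkene carbon and the cyano carbon come furthest at the transition state? On the left stands an alkene with a methyl group and a cyanoethyl chain at one carbon, an amino and a hydroxyl group at the other. C9-H6 and C1-C7 form; N6-H6 and C9-C7 break.

In the order reactant end of the path, transition state, product end, the bonds that change have these Wiberg orders (IAO basis, at B3LYP-D3(BJ)/def2-SVP): C9-H6 0.00, 0.13, 0.96; C1-C7 0.00, 0.84, 1.02; N6-H6 0.92, 0.74, 0.00; C9-C7 1.06, 0.39, 0.00; C2-N6 1.12, 1.46, 1.86; C2-C1 1.65, 1.02, 0.92.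

C1-C7 joins the methyl-bearing alkene carbon to the carbon of the cyano group, and C9-H6 joins the chain's methylene carbon to the hydrogen of the amino group; in the calculation, of the bonds that form or break, C1-C7, which forms, has come furthest at the transition state, 82% of its change in bond order, and C9-H6, which forms, least, 14%.

Atom by atom, the IAO charge, at B3LYP-D3(BJ)/def2-SVP, in e at the reactant end of the path, the transition state, the product end: H6 0.25, 0.28, 0.14; N6 -0.50, -0.39, -0.49; C2 0.30, 0.42, 0.35; C1 -0.16, -0.02, -0.01; C7 0.13, 0.06, 0.11; C9 -0.27, -0.52, -0.39.

C9 is the methylene carbon of the chain, the one drawn next to the cyano group in the reactant and the methyl end of the ethyl group in the product, and on the way to the transition state C9 has become more negative by 0.25 e: the largest such shift among the named atoms. C1 is the alkene carbon with the methyl group and the chain on it, the quaternary carbon of the product, and among the named atoms C1 has become more positive by 0.14 e on the way to the transition state, more than any other.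

Added up over the changing bonds that end at one atom, the Wiberg orders at the reactant end of the path, at the transition state and at the product end come to: C9 (C9-H6 and C9-C7): 1.06, 0.52, 0.96, lowest at the transition state; C1 (C1-C7 and C2-C1): 1.65, 1.86, 1.94, at the transition state neither lowest nor highest by as much as 0.10.

For this migration of the cyano group with the transfer of H6 in the same step, we read from the computed path an 80.4 kcal/mol barrier in electronic energy above the minimum at the reactant end of the path at ωB97M-V/def2-TZVP//B3LYP-D3(BJ)/def2-SVP in the gas phase.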